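The diazo compound `C[CH:9]=[N+:3]=[N-:4]` carries a methyl group and one hydrogen on its carbon C9. Next to C9 stands N3, and N4 ends the chain. The alkyne `C[C:5]#[C:7]c1cccnc1` has two different ends: C5 bears a methyl group and C7 bears a pyridine ring.

Which ends can meet? The three atoms C9, N3 and N4 can add across the triple bond in two ways. Each way gives a ring of five atoms. On path 1, C9-C5 forms and N4-C7 forms: `C[CH:9]=[N+:3]=[N-:4].C[C:5]#[C:7]c1cccnc1>>C[C@@H:9]1[N:3]=[N:4][C:7](c2cccnc2)=[C:5]1C`. The pyridine ring then sits on the ring carbon bonded to nitrogen. On path 2, C9-C7 forms and N4-C5 forms: `C[CH:9]=[N+:3]=[N-:4].C[C:5]#[C:7]c1cccnc1>>C[C@H:9]1[N:3]=[N:4][C:5](C)=[C:7]1c1cccnc1`. Here the methyl-bearing C5 is the carbon bonded to N4, and the pyridine ring on C7 stands next to C9. On both paths C9-N3 drops to a single bond, and the triple bond between C5 and C7 becomes a double bond.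

Which way should the ends pair up? The forecaster reasoned that C9 would be the nucleophilic end of the chain and N4 the electrophilic end. The forecaster reasoned that the pyridine ring would withdraw electrons and leave C5 as the electron-poor carbon. The forecaster expected that attack at C5 would leave negative charge building up on C7 beside the ring. The forecaster thought that path 1 would set the methyl on C9 against the methyl on C5. That contact should be milder than the one between methyl and ring on path 2. The forecaster expected that path 1 would have the lower barrier, and that the gap to path 2 would be clear.

Unless something else is named, barriers are counted from the separated molecules and given in electronic energy, in the gas phase, at ωB97M-V/def2-TZVP//B3LYP-D3(BJ)/def2-SVP. On the order of the two barriers, the blind forecast that path 1 would have the lower barrier does not hold: the barrier in electronic energy above the separated molecules at ωB97M-V/def2-TZVP//B3LYP-D3(BJ)/def2-SVP in the gas phase on path 1, 16.5 kcal/mol, is higher than that on path 2, 15.3 kcal/mol. The blind forecast of 2.5 kcal/mol for the gap by which path 1 would lie below the other, both barriers taken in electronic energy above the separated molecules at ωB97M-V/def2-TZVP//B3LYP-D3(BJ)/def2-SVP in the gas phase, came out 3.7 kcal/mol too large.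

What do the two saddle points look like? On both paths the reacting atoms form a ring of five atoms at the transition state. By bond order is meant the Wiberg bond order in the IAO basis, at B3LYP-D3(BJ)/def2-SVP. Path 1 reaches its transition state with lengths of 2.23 Å for C9-C5 and 2.42 Å for N4-C7 at the transition state of path 1. Of the two new bonds, C9-C5 stands at 31% of its change in bond order, and N4-C7 stands at 19% of its change in bond order.

Path 2 comes to its own transition state with lengths of 2.28 Å for C9-C7 and 2.26 Å for N4-C5 at the transition state of path 2. Of its two new bonds, C9-C7 stands at 28% of its change in bond order, and N4-C5 stands at 25% of its change in bond order.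

Where does each saddle point sit along its path? The transition state is early in both paths.

How wide is the gap between the two barriers? In the calculation, the barrier in electronic energy above the separated molecules at ωB97M-V/def2-TZVP//B3LYP-D3(BJ)/def2-SVP in the gas phase of path 2 lies 1.2 kcal/mol below that of path 1. Path 2 is favoured over path 1, of the paths computed.

What of the two products? For these rings, the calculation finds that the reaction energy in electronic energy between the separate, relaxed molecules of the two sides at ωB97M-V/def2-TZVP//B3LYP-D3(BJ)/def2-SVP in the gas phase on path 1, -57.8 kcal/mol, and that on path 2, -58.2 kcal/mol, are about the same.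

A last pair of barriers belongs to the two saddle points: the barrier in electronic energy above the separated molecules at B3LYP-D3(BJ)/def2-SVP in the gas phase on path 1, 13.2 kcal/mol, and that on path 2, 12.4 kcal/mol, are about the same.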